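Here is my step, `C[C@@:4]1(C=O)[CH2:2][CH:9]=[N:3]1>>C/[C:4](C=O)=[N:3]\[CH:9]=[CH2:2]`: how does it run, and how high is the barrier?

Start with the bonds. C2-C4 breaks, and no bond is drawn as forming between atoms that start apart. The other changes lie in bonds that stay: C2-C9 rises to a double bond, N3-C4 rises to a double bond, and C9-N3 drops to a single bond. As drawn, from left to right, this step is a four-electron ring opening of a 1-azetine.

Now look at what is attached. The ring in `C[C@@:4]1(C=O)[CH2:2][CH:9]=[N:3]1` has four atoms. C4 carries a methyl group and a carbonyl group, C2 is a methylene carbon, and C9 is tied to N3 by the drawn double bond.

That leaves some open questions. How far has C2-C4 stretched at the saddle point? How far has the bonding around the ring changed there? Does charge collect on either end of the breaking bond?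

Take the stretch. The reactant has C2-C4 measuring 1.58 Å at the reactant end of the path, and the saddle point has C2-C4 measuring 2.16 Å at the transition state. The optimised transition state is s-trans: the oxygen of the carbonyl group on C4 lies on the side of its bond to C4 away from the forming double bond N3-C4.

Next comes the bonding. For this, the bond orders are of Wiberg's kind, in the IAO basis and the charges are IAO charges, at B3LYP-D3(BJ)/def2-SVP. The breaking bond shows a bond order of 0.53 for C2-C4 at the transition state, and C2-C4 has made 47% of its change in bond order. Around the ring, the saddle point carries a bond order of 1.32 for C2-C9, a bond order of 1.27 for N3-C4 and a bond order of 1.62 for C9-N3. In the calculation, the transition state is central. The path has a single stage.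

As for the two ends of the breaking bond, the reactant has C2 with a charge of -0.29 e at the reactant end of the path and C4 with a charge of 0.11 e. The saddle point has C2 with a charge of -0.33 e at the transition state and C4 with a charge of 0.14 e.

Now for your question about height, and where the step ends. Note that what follows is electronic energy at ωB97M-V/def2-TZVP on geometries from B3LYP-D3(BJ)/def2-SVP in the gas phase, with each barrier counted from the minimum at the reactant end of the path, wherever nothing else is named. The calculation puts this step at a barrier that comes to 39.3 kcal/mol in electronic energy above the minimum at the reactant end of the path at ωB97M-V/def2-TZVP//B3LYP-D3(BJ)/def2-SVP in the gas phase. The path ends with a -5.1 kcal/mol reaction energy in electronic energy between the minima at the two ends of the path at ωB97M-V/def2-TZVP//B3LYP-D3(BJ)/def2-SVP in the gas phase.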